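`C=[N:4][N:8](C)[C:7](C)=[O:1]`

Four atoms make up the ring in which the bonds change at the saddle point: O1, C7, N8 and N4. In the reactant `C=[N:4][N:8](C)[C:7](C)=[O:1]` the carbonyl carbon C7 carries O1 and is bonded to N8, and N8 in turn holds N4, the nitrogen of the methylene imine end. In the product `C=[N:4][O:1]/[C:7](C)=[N:8]/C` that same N4 is attached to O1.

Which bonds have to change for this? O1-N4 forms and N4-N8 breaks. Within the amide part, C7-O1 drops to a single bond and C7-N8 rises to a double bond. The imine fragment thus moves from nitrogen to oxygen across the C7 atom, and all of it happens in the same step.

At which level was the geometry found? The saddle point and the two minima beside it were optimised at B3LYP-D3(BJ)/def2-SVP in the gas phase; every other level is a single point on those structures. For what comes next, energies are given in electronic energy at B3LYP-D3(BJ)/def2-SVP in the gas phase, unless something else is named, and a barrier is counted from the minimum at the reactant end of the path.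

How high is the climb to the four-membered ring, and what does each of the other levels make of it? The calculation gives this answer: with the saddle point and the minima on both sides kept as optimised at B3LYP-D3(BJ)/def2-SVP, the barrier in electronic energy above the minimum at the reactant end of the path in the gas phase comes to 70.5 kcal/mol at B3LYP/def2-SVP, 80.0 kcal/mol at M06-2X/def2-TZVP and 71.1 kcal/mol at B3LYP-D3(BJ)/def2-SVP.

What does the step cost or return between its two ends? With the geometry's own functional the calculation gives a reaction energy of 32.3 kcal/mol in electronic energy between the minima at the two ends of the path at B3LYP-D3(BJ)/def2-SVP in the gas phase. When the dispersion term is left off, the result is a reaction energy of 30.6 kcal/mol in electronic energy between the minima at the two ends of the path at B3LYP/def2-SVP//B3LYP-D3(BJ)/def2-SVP in the gas phase. The other functional with its own basis set yields a reaction energy of 29.4 kcal/mol in electronic energy between the minima at the two ends of the path at M06-2X/def2-TZVP//B3LYP-D3(BJ)/def2-SVP in the gas phase.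

How much does the barrier move when the level changes while the structures stay as they are? Taking the levels in the same order, going from B3LYP-D3(BJ)/def2-SVP to B3LYP/def2-SVP//B3LYP-D3(BJ)/def2-SVP, in electronic energy in the gas phase, moves the barrier, counted from the minimum at the reactant end of the path, by 0.6 kcal/mol, which counts as about the same. For the second change of level, going from B3LYP-D3(BJ)/def2-SVP to M06-2X/def2-TZVP//B3LYP-D3(BJ)/def2-SVP, in electronic energy in the gas phase, raises the barrier, counted from the minimum at the reactant end of the path, by 8.9 kcal/mol.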